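Which bonds have to be made and broken in `C[Si](C)(C)C/[C:5]([CH-:9][N+:8]#[C:3]C)=[N:2]\C>>C[Si](C)(C)C[c:5]1[cH:9][n:8][c:3](C)[n:2]1C`? One bond forms, N2-C3, and none breaks. Three bonds stay in place and change their order: C9-C5, C3-N8 and C5-N2.

As drawn, from left to right, this step is a ring closure of a C-imidoyl nitrile ylide to an imidazole.

What is the reactant? It is an open chain, and its reacting atoms run in the sequence C3, N8, C9, C5, N2. C3 is one end of the chain. It carries a methyl group and is joined to N8 by a triple bond. N8 bears the formal positive charge and has a single bond to C9. C9 bears one hydrogen and the formal negative charge, and it links N8 to C5. C5 carries the trimethylsilylmethyl group and is joined to N2 by a double bond. N2 is the other end of the chain and carries a methyl group. The silicon atom stands outside the reacting atoms, one methylene group away from C5.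

What has to happen to the chain? Its two ends, N2 and C3, have to meet, and N2-C3 is the new bond. In the same step, C5-N2 drops to a single bond, C9-C5 gains double-bond character, and C3-N8 gives up its triple bond.

What is new in the product `C[c:3]1[n:8][cH:9][c:5](C[Si](C)(C)C)[n:2]1C`? It has a five-membered ring of C3, N8, C9, C5 and N2, and it carries no formal charges. C3 now bears its methyl group between two ring nitrogens, and N2 is a ring nitrogen with its methyl group.

Both barriers are electronic energies in the gas phase, counted from the reactant at its lowest located minimum, on geometries from B3LYP-D3(BJ)/def2-SVP.

+0.1 kcal/mol: by so much this step's barrier moves from B3LYP/def2-SVP, 2.7 kcal/mol, to B3LYP-D3(BJ)/def2-SVP, 2.8 kcal/mol.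

Over 40 steps of the class, computed alike, that change has a median of -0.9 kcal/mol; its middle eight tenths run from -1.3 kcal/mol to 0.0 kcal/mol: this step lies over the upper end of that span.

A next step of this class computed alike: its barrier at B3LYP/def2-SVP plus the class's median, give or take 0.9 kcal/mol, is what to expect at B3LYP-D3(BJ)/def2-SVP: it held in eight of ten or more of these steps.

This step's own sum, 1.8 kcal/mol, misses its barrier at B3LYP-D3(BJ)/def2-SVP by 1.0 kcal/mol: more than the allowance; with nothing added the two barriers lie 0.1 kcal/mol apart; this step is itself among the 40 steps counted.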